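`COC(=O)[C@H]1[C@H]([N+](=O)[O-])[C@@:9]2(C)[N:8]=[N:4][C@@H:1]1[N:7]=[N:5]2`

A: Two bonds have to break, C9-N5 and N7-C1, and the drawing marks no new bond between atoms that were apart: `COC(=O)[C@H]1[C@H]([N+](=O)[O-])[C@@:9]2(C)[N:8]=[N:4][C@@H:1]1[N:7]=[N:5]2>>COC(=O)[C@H]1[C@H]([N+](=O)[O-])[C:9](C)=[N:8][N:4]=[CH:1]1.[N:7]#[N:5]`
B: What holds those atoms in the reactant?
A: In `COC(=O)[C@@H]1[C@H:1]2[N:7]=[N:5][C@:9](C)([N:8]=[N:4]2)[C@H]1[N+](=O)[O-]` the bridgeheads C9 and C1 are joined by three bridges of two atoms each. One bridge is N8 and N4, one is N5 and N7, and the third is the pair of ring carbons that carry the nitro group and the ester group. C9 also carries the methyl group, and its carbon neighbour in the third bridge bears the nitro group, while the neighbour of C1 there bears the ester group.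
B: And with C9-N5 and N7-C1 broken?
A: The bridge of N5 and N7 leaves as `[N:7]#[N:5]`, and the other two bridges remain as a ring of six atoms, `COC(=O)[C@@H]1[CH:1]=[N:4][N:8]=[C:9](C)[C@H]1[N+](=O)[O-]`.
A: The step drawn here, read from left to right, is a retro-Diels-Alder loss of dinitrogen from the bicyclic adduct of an azine and an alkene.
B: What must the bonds that stay do?
A: In the drawing, C9-N8 rises to a double bond and C1-N4 rises to a double bond. N4-N8 drops to a single bond. N5-N7 ends as the triple bond of the departing molecule.
B: In what terms do we follow this?
A: By bond order is meant the Wiberg bond order in the IAO basis, by charge the IAO charge. The setting, unless another is named: electronic energy, B3LYP-D3(BJ)/def2-SVP, the gas phase; a barrier is measured from the minimum at the reactant end of the path.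
B: Then take the path from the reactant end, at the pairs C9 and N5, N7 and C1.
A: 1% into the stretch of the path in which the bonds change, the electronic energy at B3LYP-D3(BJ)/def2-SVP in the gas phase stands at 1.6 kcal/mol above the minimum at the reactant end of the path; C9-N5 is 1.55 Å long (bond order 0.89), N7-C1 is 1.52 Å long (0.92).
B: How high is the barrier for losing N5 and N7?
A: The calculation gives a barrier in electronic energy above the minimum at the reactant end of the path at B3LYP-D3(BJ)/def2-SVP in the gas phase that comes to 8.3 kcal/mol. Beside it stands a barrier in electronic energy above the minimum at the reactant end of the path at ωB97M-V/def2-TZVP//B3LYP-D3(BJ)/def2-SVP in the gas phase that comes to 11.5 kcal/mol.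
B: Where does the transition state lie?
A: 28% of the stretch of the path in which the bonds change lies before the transition state.
B: And by bond order, how far along is it?
A: The two breaking bonds have made 40% of their change in bond order at the transition state, on average: by that measure (under 40% early, over 60% late) it is central; where it lies on the way, in per cent of the stretch, is another measure. The path runs in one stage.
B: Now the same pairs again, C9 and N5, N7 and C1, beyond the transition state.
A: 51% into the stretch of the path in which the bonds change, the electronic energy at B3LYP-D3(BJ)/def2-SVP in the gas phase stands at 0.8 kcal/mol above the minimum at the reactant end of the path; C9-N5 is 2.06 Å long (bond order 0.25), N7-C1 is 2.00 Å long (0.29). The path goes on beyond the point at 51% of that stretch: the energy there is still 38.3 kcal/mol above the minimum at the product end of the path. The step as a whole carries a reaction energy of -37.5 kcal/mol in electronic energy between the minima at the two ends of the path at B3LYP-D3(BJ)/def2-SVP in the gas phase.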